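`COC(=O)OC(C)(C)[C:5]#[CH:4].C1CO[BH:9]O1>>COC(=O)OC(C)(C)/[CH:5]=[CH:4]/[B:9]1OCCO1`

`CC(C)(C(F)(F)F)[C:5]#[CH:4].C1CO[BH:9]O1>>CC(C)(C(F)(F)F)/[CH:5]=[CH:4]/[B:9]1OCCO1`

As drawn, from left to right, either reaction is a hydroboration of an alkyne by a free monomeric borane, boron and hydrogen adding to one side over four centres.

The single change between the two structures is one group on the alkyne: the methoxycarbonyloxy member carries a methoxycarbonyloxy group where the trifluoromethyl member carries a trifluoromethyl group. In the methoxycarbonyloxy member that group is joined through an oxygen atom, which is bonded to a carbonyl carbon bearing a methoxy group, and the molecule is a carbonate. In the trifluoromethyl member the group is joined through a carbon atom bearing three fluorines. Each alkyne is terminal: C4 carries one hydrogen, and C5 is bonded to an unlabelled, fully substituted carbon that also holds two methyl groups. The changed group stands on that carbon. It sits on neither reacting atom: its carrier is next to C5, and the carrier itself gains and loses no bond. The partner in both members is a cyclic borane, a five-membered ring of one boron, two oxygens and two carbons, with one hydrogen on the boron. In both members C4-B9 forms, C5-H9 forms and B9-H9 breaks. C4-C5, drawn as a triple bond in the alkyne, is drawn as a double bond in the product. Each product is an alkene with the boron ring on C4 and the former H9 on C5, and the drawing places the boron and the fully substituted carbon trans across C4-C5.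

The kind of energy and the medium stay the same throughout: electronic energy, in the gas phase; the two barriers have the same kind of zero: the separated molecules; no structure is optimised anew for either level: the geometries are those of B3LYP-D3(BJ)/def2-SVP; gaps of 1.0 kcal/mol or less are left uncalled.

The methoxycarbonyloxy member comes to a barrier of 32.4 kcal/mol at M06-2X/def2-TZVP, the trifluoromethyl member to one of 34.4 kcal/mol; the gap is 2.0 kcal/mol, and the lower barrier is the methoxycarbonyloxy member's.

At ωB97M-V/def2-TZVP one finds a barrier of 31.4 kcal/mol for the methoxycarbonyloxy member and of 33.3 kcal/mol for the trifluoromethyl member: the methoxycarbonyloxy member has the lower barrier, by 1.9 kcal/mol.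

The change from M06-2X/def2-TZVP to ωB97M-V/def2-TZVP moves the methoxycarbonyloxy member's barrier by -1.0 kcal/mol and the trifluoromethyl member's by -1.1 kcal/mol; the gap, the trifluoromethyl member's barrier less the methoxycarbonyloxy member's, goes from +2.0 kcal/mol to +1.9 kcal/mol: a move of 0.1 kcal/mol.

Across 58 counted pairs of 54 reactions in this class, barriers move by 0.5 kcal/mol in the median, gaps by 0.2 kcal/mol, each taken without its sign; in eight of ten pairs the gap moves by 0.4 kcal/mol at most; where the gap is called at M06-2X/def2-TZVP, in 37 pairs, the order holds at ωB97M-V/def2-TZVP in 33, turns in none and is too close to call in 4; this pair is among those counted.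

If a further pair of this class is in question, the gap at M06-2X/def2-TZVP stands for the gap at ωB97M-V/def2-TZVP, give or take 0.4 kcal/mol in eight cases of ten; against a gap's 0.2 kcal/mol, a barrier's own median move is 0.5 kcal/mol: twice as much or more; these numbers are on the change of level alone, not on how true either level is.

This pair's gap moves by 0.1 kcal/mol, within the allowance of 0.4 kcal/mol; the pair's order holds: the methoxycarbonyloxy member has the lower barrier at M06-2X/def2-TZVP and at ωB97M-V/def2-TZVP.

How often such an estimate holds was counted on some computed cases of the class; for further cases it may hold less often.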